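`CC(C)(C)[C@@:1]1(C(F)(F)F)[CH2:7][C:2](=O)[O:4]1`

Notes to self, reading the drawing first. C1 carries a tert-butyl group and a trifluoromethyl group, its neighbour C7 is a methylene carbon with two hydrogens, and C2 carries a carbonyl oxygen; the step as drawn is `CC(C)(C)[C@@:1]1(C(F)(F)F)[CH2:7][C:2](=O)[O:4]1>>CC(C)(C)[C:1](C(F)(F)F)=[CH2:7].O=[C:2]=[O:4]`. As drawn, from left to right, this step is a loss of carbon dioxide from a beta-lactone ([2+2] cycloreversion to an alkene).

The left side is one molecule, and it holds one four-membered ring. Going round it, C1 is bonded to C7, C7 to C2, C2 to O4, and O4 back to C1. C2, O4 and the carbonyl oxygen make up the ester group of this ring, and C1 is drawn as a stereocentre, bearing four different groups. The right side is two separate molecules. One is an alkene: its double bond joins C1 and C7, C7 is the methylene end, and the other end bears the tert-butyl and trifluoromethyl groups, with the stereocentre gone. The other molecule is carbon dioxide, built from C2, O4 and the carbonyl oxygen of the ring. Two bonds break: C7-C2 and C1-O4. C7-C1 rises to a double bond, and O4-C2 rises to a double bond, leaving C2 with two oxygen neighbours and no carbon neighbour.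

Electronic energies in the gas phase are used throughout; a reaction energy is the difference between the separate, relaxed molecules of the two sides; only the level of the energy changes: the geometries are those of B3LYP-D3(BJ)/def2-SVP. From B3LYP-D3(BJ)/def2-SVP to ωB97M-V/def2-TZVP this step's reaction energy goes from -8.5 kcal/mol to -8.2 kcal/mol; that is a shift of +0.3 kcal/mol. For this class (172 counted steps), the shift has its median at +1.2 kcal/mol; +0.3 kcal/mol to +1.7 kcal/mol holds eight of ten; this step is among those counted and lies at the lower end of that span. As to a further step of the class, its reaction energy at B3LYP-D3(BJ)/def2-SVP plus 1.2 kcal/mol stands for the one at ωB97M-V/def2-TZVP, allowing 0.9 kcal/mol, that span's farthest reach from its median; such a margin covers the move from one level to the other and says nothing of the error left at the second. Applied to this step, the rule turns -8.5 kcal/mol into -7.3 kcal/mol (plus 1.2 kcal/mol), where ωB97M-V/def2-TZVP gives -8.2 kcal/mol; 0.9 kcal/mol apart, inside the margin.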